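How high is the barrier for the ring in this molecule, and what shape does the ring reach on the far side? Here is the drawing: `c1ccc(F)c(c1F)C(NC(N(c1ccc(Cl)cc1)S[N:5]1[CH2:6][CH2:4][O:1][CH2:2][CH2:3]1)=O)=O`. The motion is a morpholine ring moving out of its chair. Follow the ring from N5 through C3, C2, O1, C4 and C6 and back to N5, and you find O1 sitting opposite N5. N5 holds the ring's only substituent, a sulfur atom, and that sulfur links the ring to a urea nitrogen. That nitrogen also bears a para-chlorophenyl ring, and the urea runs on to a benzoyl group with fluorine at both ortho positions. All of this hangs from N5. Both energies and geometries were taken from OrbMol v2 (a neural network potential). The drawing leaves some things open. What happens to the geometry at N5 along the way? Does the ring pucker deepen or ease? How far above the start does the final form sit? The ring starts as a chair and finishes as a twist-boat. The angle sum at N5 goes from about 355° in the chair to 360° in the transition state and to about 355° in the twist-boat. The ring's puckering amplitude goes from 0.55 Å in the chair to 0.58 Å at the saddle and to 0.74 Å in the twist-boat. The potential aims to copy ωB97M-V with def2-TZVPD. Now the energies. Gas-phase electronic energy is meant, measured from the first minimum. The ring crosses a 9.1 kcal/mol barrier. The path started from a single initial conformer. Counted from the start, the final form is 6.0 kcal/mol higher. The twist-boat faces a return barrier of 3.1 kcal/mol. The other chair lies beyond this step and was left out.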